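In `C=[C:9]1C[CH:6]=[N:4][C:1]1=O>>C=[C:9]1C[CH:6]1[N:4]=[C:1]=O`, C9-C6 forms and C1-C9 breaks. Its class: steps of two public data sets, computed anew, in which bonds between the same elements form, break and change their order in the same pattern.

The reactant `C=[C:9]1C[CH:6]=[N:4][C:1]1=O` is a ring of five atoms: C1, N4, C6, C9 and one unlabelled methylene carbon. C1 is a carbonyl carbon, with a double bond to oxygen and single bonds to N4 and C9. N4 has a single bond to C1 and a double bond to C6, and it carries no hydrogen. C6 carries one hydrogen and is also bonded to the ring methylene carbon, which bears two hydrogens and links C6 to C9. C9 carries a double bond to a terminal methylene group outside the ring, and that double bond stands unchanged in both drawn structures.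

Four bonds change in this step. C1-C9 breaks and C9-C6 forms. C1-N4 rises to a double bond, and C6-N4 drops to a single bond. No hydrogen changes place, and the carbon-oxygen double bond on C1 stays as drawn, so reactant and product are isomers. At the saddle point the reacting atoms C1, N4, C6 and C9 form a ring of four atoms.

The product `C=[C:9]1C[CH:6]1[N:4]=[C:1]=O` has a new ring of three atoms, made up of C9, C6 and the methylene carbon, which makes it a methylenecyclopropane. C6 now bears an isocyanate group through N4, and C1 has double bonds to N4 and to oxygen, with no bond to any carbon.

Gas phase, electronic energies, barriers from the minimum at the reactant end of the path; the geometries come from B3LYP-D3(BJ)/def2-SVP. The barrier of this step: 79.2 kcal/mol at B3LYP/def2-SVP; 79.8 kcal/mol at B3LYP-D3(BJ)/def2-SVP; the move, +0.6 kcal/mol. The class's own record, 135 steps computed alike: a median move of -0.6 kcal/mol, eight of ten from -1.4 kcal/mol to +0.3 kcal/mol: this step lies over the upper end of that span. For a next step of this class computed alike: add the class's median to the barrier at B3LYP/def2-SVP and allow for 0.9 kcal/mol: in eight of ten or more of these steps the sum lay that near the barrier at B3LYP-D3(BJ)/def2-SVP. On this step itself 79.2 kcal/mol with the median added gives 78.6 kcal/mol, 1.2 kcal/mol from the 79.8 kcal/mol at B3LYP-D3(BJ)/def2-SVP: outside that allowance; with nothing added the two barriers lie 0.6 kcal/mol apart; this step is itself among the 135 steps counted.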